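Seeing `COc1cc2ncc(N[C@@H]3C[C@@H]4C[C@H]3C[C@H]4[OH:4])nc2cc1OC.CC(C)[C:1](=O)[n+:9]1ccc(N2CCCC2)cc1.CC(=O)[O-:2]>>COc1cc2ncc(N[C@@H]3C[C@@H]4C[C@H]3C[C@H]4[O:4][C:1](=O)C(C)C)nc2cc1OC.CC(=O)[OH:2].c1c[n:9]ccc1N1CCCC1`, the forecaster thought at once of a secondary alcohol meeting an activated acyl donor, with the acetate acting as a general base.

The drawing shows an acyl transfer from an acyl pyridinium ion to an alcohol, with a carboxylate taking the proton.

The drawn structures give the parts. In the substrate, O4 carries H4 and is bonded to a ring carbon of a bicyclic carbon frame. Another carbon of that frame bears an amino nitrogen joined to a fused ring system with two methoxy groups. In the isobutyryl pyrrolidinopyridinium, C1 is the carbonyl carbon, bonded to an isopropyl group and to N9, the positively charged ring nitrogen. A pyrrolidine ring stands on the ring carbon opposite N9. The acetate carries the negative charge, and O2 is one of its oxygens. In the products, O4 is bonded to C1 in an ester, the former H4 is bonded to O2 in acetic acid, and N9 belongs to a neutral pyridine ring. O4-C1 and H4-O2 form; C1-N9 and O4-H4 break.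

The forecaster was given the structures, the changing bonds, the method and the questions, and no number. In the gas phase the forecaster pictured the reactants as a tightly bound ion pair. It reasoned that strong electrostatic attraction would hold the acetate near the cationic ring, and that this bound minimum would raise the barrier compared with separated species. The forecaster argued that the pyrrolidine ring would donate strongly into the pyridinium and would leave C1 less electrophilic than in a simple acylpyridinium. It also expected the isopropyl group beside C1 and the secondary carbon bearing O4 to hinder the approach somewhat. Those effects together should hold the barrier up.

For the bonds at the transition state, the forecaster assumed that a discrete tetrahedral intermediate with a neutral pyridine leaving group would hardly survive, so that O4-C1 and C1-N9 would both be partial. It expected C1-N9 to stretch since a neutral pyridine should be a good leaving group. It reasoned that O4-C1 would stay well longer than a finished ester single bond, because an alkoxide-like oxygen should be a strong nucleophile that needs little approach.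

Both geometries and energies are those of OrbMol v2 (a neural network potential). The potential approximates ωB97M-V/def2-TZVPD. A small network taught on like steps at the potential's target DFT level adjusted the electronic energies and left the geometries unchanged. Barriers are counted from the minimum on the reactant side, in gas-phase electronic energy; in that minimum the molecules form one complex.

How high is the step? The computation finds a 12.4 kcal/mol barrier, and the blind guess of 12.0 kcal/mol for the barrier proved 0.4 kcal/mol too low. Beside that barrier stands an energy change of -19.2 kcal/mol from one end of the path to the other, with the products together as one complex. The start is one located arrangement of the partners, in one conformer, which need not be the lowest.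

The geometry of the saddle point comes next. Bond orders are Wiberg's, by GFN2-xTB. The new carbon-oxygen bond appears with O4-C1 measuring 1.86 Å at the transition state, and the forecast of 1.75 Å for O4-C1 ended up 0.11 Å too short. The optimised structure assigns this bond a bond order of 0.42 for O4-C1. In the product the ester linkage has O4-C1 measuring 1.36 Å at the product end of the path.

Now the proton. The reactant has O4-H4 measuring 1.00 Å at the path's reactant end. The saddle point shows O4-H4 of length 1.34 Å in the transition state beside H4-O2 measuring 1.10 Å at the transition state. The two bonds there carry a bond order of 0.26 for O4-H4 and a bond order of 0.57 for H4-O2. In the product, acetic acid has H4-O2 of length 0.98 Å at the product end.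

Last comes the bond to the ring nitrogen. The reactant has C1-N9 measuring 1.46 Å at the reactant end of the path. The saddle point gives this bond a bond order of 0.79 for C1-N9 at the transition state. Its length there shows C1-N9 of length 1.55 Å in the transition state, and the forecast of 1.75 Å for C1-N9 turned out 0.20 Å too long. Zero-point energy is left out of the electronic energies, while a hydrogen moves in this step. The path ends with the pyridine off the carbon, and a shallow adduct in between cannot be ruled out at the reference level.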